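Which bonds have to be made and broken in `CO/[CH:4]=[CH:7]\[CH2:2][O:1][C:9]#[N:3]>>CO[C@@H:4]([CH:7]=[CH2:2])[N:3]=[C:9]=[O:1]`, and what stands on each side of the arrow?

The new bond is N3-C4, and the bond that is lost is O1-C2. The step drawn here, read from left to right, is a [3,3]-sigmatropic rearrangement of an allylic cyanate or thiocyanate to an isocyanate or isothiocyanate. On the left stands `CO/[CH:4]=[CH:7]\[CH2:2][O:1][C:9]#[N:3]`, an allylic cyanate: the methylene carbon C2 carries O1, O1 is joined to C9, and C9 is triple-bonded to N3. C2 is also attached to C7, and C7 is double-bonded to C4, which bears a methoxy group and a hydrogen; as drawn, the methoxy group and C2 are cis across that double bond. On the right stands `[CH2:2]=[CH:7][C@@H:4]([N:3]=[C:9]=[O:1])OC`, an isocyanate, in which C4 is a stereocentre bonded to N3, the methoxy oxygen, C7 and a hydrogen. C2-C7 rises to a double bond, and C7-C4 drops to a single bond. C9-O1 rises to a double bond, and N3-C9, triple in the reactant, is a double bond here.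

One set of geometries, optimised at B3LYP-D3(BJ)/def2-SVP, serves both levels; each reaction energy is taken between the reactant and the product, each at its lowest located minimum; all energies are electronic energies in the gas phase. At B3LYP-D3(BJ)/def2-SVP this step's reaction energy is -26.7 kcal/mol; at ωB97M-V/def2-TZVP it is -24.7 kcal/mol, a shift of +2.0 kcal/mol. In this class, with 378 steps counted, the median shift is +5.6 kcal/mol, with eight of ten between +2.3 kcal/mol and +8.8 kcal/mol; this step is among those counted and lies under that span. With a further step of this class in hand, the estimate of the reaction energy at ωB97M-V/def2-TZVP is the value at B3LYP-D3(BJ)/def2-SVP plus 5.6 kcal/mol, with a margin of 3.3 kcal/mol (how far the span above reaches from its median); what the margin covers is the shift's spread among the counted steps, not the error of either level. On this step: -26.7 kcal/mol plus 5.6 kcal/mol gives -21.1 kcal/mol; at ωB97M-V/def2-TZVP the calculation gives -24.7 kcal/mol; 3.6 kcal/mol apart, outside the margin.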